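`[H]/N=[c:8]1\o[cH:9][cH:7][nH:4]1>>[H]/N=[C:8]1\O[CH:9]1/[CH:7]=[N:4]/[H]` The reactant as drawn is a five-membered ring holding one oxygen and one ring nitrogen, with an imine group outside the ring on the carbon between them. The product is a three-membered ring of two carbons and the oxygen, which keeps that imine group and carries a second imine as a side chain. One bond forms, C8-C9, and one bond breaks, N4-C8.

In the order reactant end of the path, transition state, product end, the bonds that change have these Wiberg orders (IAO basis, at B3LYP-D3(BJ)/def2-SVP): C8-C9 0.02, 0.42, 0.94; N4-C8 1.11, 0.32, 0.03; N4-C7 1.12, 1.69, 1.98; C9-C7 1.75, 1.26, 1.00.

N4-C8 joins the ring nitrogen to the carbon that bears the imine group outside the ring, and C8-C9 links that carbon to the ring carbon next to the oxygen. In the calculation, at the transition state N4-C8, which breaks, has gone through 73% of its change in bond order, the most among the bonds that form or break, and C8-C9, which forms, through 44%, the least.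

Atom by atom, the IAO charge, at B3LYP-D3(BJ)/def2-SVP, in e at the reactant end of the path, the transition state, the product end: C8 0.41, 0.44, 0.37; N4 -0.30, -0.41, -0.39; C7 -0.10, 0.03, 0.03; C9 -0.01, -0.13, 0.02.

C9 is the carbon bonded to the ring oxygen on both sides of the reaction, and it is a member of the three-membered ring of the product. For this atom, C9 is more negative at the transition state than at either end of the path: by 0.12 e than at the reactant end, by 0.15 e than at the product end. N4 is the ring nitrogen with its hydrogen, drawn in the product as the nitrogen of the side-chain imine. By the computed charges, on the way to the transition state C9 and N4 have become more negative by 0.12 e and 0.11 e: the two largest such shifts among the labelled atoms. C7 stands between N4 and C9 and is drawn in the product as the carbon of the side-chain imine. As for this atom, on the way to the transition state C7 has become more positive by 0.13 e: the largest such shift among the labelled atoms.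

Added up over the changing bonds that end at one atom, the Wiberg orders at the reactant end of the path, at the transition state and at the product end come to: C9 (C8-C9 and C9-C7): 1.77, 1.68, 1.94, at the transition state neither lowest nor highest by as much as 0.10; N4 (N4-C8 and N4-C7): 2.23, 2.01, 2.01, at the transition state neither lowest nor highest by as much as 0.10; C7 (N4-C7 and C9-C7): 2.87, 2.95, 2.98, at the transition state neither lowest nor highest by as much as 0.10.

Where a labelled atom with two or more changing bonds is more negative at the transition state than at either end of the path, the sum of these bonds' orders is lowest at the transition state, by 0.10 or more against both ends, in 95 of every 100 such atoms in the steps computed for this set as this one was, neither lowest nor highest by that much in 5, and highest in 0; C9 belongs to the 5 in which it is neither.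

For the passage in which the reacting atoms C8, C9, C7 and N4 form a ring of four atoms, the calculation gives a barrier of 89.5 kcal/mol in electronic energy above the minimum at the reactant end of the path at ωB97M-V/def2-TZVP//B3LYP-D3(BJ)/def2-SVP in the gas phase.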